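The first partner, `CNC(=O)[c:11]1[n:5][n:9][cH:8][n:2][n:3]1`, is a six-membered ring of four nitrogen atoms and two carbon atoms. Of its two ring carbons, C11 bears a methylamide group and C8 bears hydrogen. The nitrogen neighbours of C11 are N3 and N5, and those of C8 are N2 and N9. In the second partner, `NC(=O)[CH:10]=[CH2:1]`, a primary amide group stands on C10, and C1 is the bare methylene end of the double bond. The step as drawn is `CNC(=O)[c:11]1[n:5][n:9][cH:8][n:2][n:3]1.NC(=O)[CH:10]=[CH2:1]>>CNC(=O)[C@@:11]12[N:5]=[N:9][C@@H:8]([N:2]=[N:3]1)[C@H:10](C(N)=O)[CH2:1]2`. C11-C1 and C8-C10 are the new bonds. C1-C10 drops to a single bond, and N3-N2 and N5-N9 rise to double bonds. In the drawn product, C11 and C8 are joined by three bridges of two atoms each: N3 with N2, N5 with N9, and C1 with C10.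

The step drawn here, read from left to right, is a Diels-Alder reaction of an azine with an alkene or allene.

From these structures the forecaster reasoned that both partners would be electron-poor. The forecaster argued that this mismatched pairing would govern the height of the barrier. It mistook C1 for the more nucleophilic end of the alkene, though the amide group on C10 makes C1 the electrophilic end, and it reasoned that C11 would be the more electrophilic ring carbon. The forecaster thought that the amide group on C10 would retard C8-C10. The forecaster expected C11-C1 to change before C8-C10. The forecaster judged that the mismatched pairing would place the transition state centrally along the path. Both bonds were expected to form through a single saddle point, with no intermediate between them.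

For the numbers that now come, unless the sentence names something else, read every energy as electronic energy at B3LYP-D3(BJ)/def2-SVP in the gas phase and every barrier as measured from the complex of the two partners. By bond order is meant the Wiberg bond order in the IAO basis, by charge the IAO charge.

The pairs to watch are C11 with C1 and C8 with C10. 49% of the way along the stretch of the path in which the bonds change, the electronic energy at B3LYP-D3(BJ)/def2-SVP in the gas phase lies 16.6 kcal/mol above the complex of the two partners; C11-C1 measures 2.19 Å (bond order 0.29), C8-C10 measures 2.23 Å (0.27).

Where does the transition state lie? 56% of the stretch of the path in which the bonds change lies before the transition state. The blind forecast that the transition state would be central does not hold: judged by how far the bond changes have come, the transition state is early.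

How high is the climb? The saddle point stands at a barrier of 17.9 kcal/mol in electronic energy above the complex of the two partners at ωB97M-V/def2-TZVP//B3LYP-D3(BJ)/def2-SVP in the gas phase. The same saddle point comes to a barrier of 17.0 kcal/mol in electronic energy above the complex of the two partners at B3LYP-D3(BJ)/def2-SVP in the gas phase. On the height of the climb, the blind forecast of 17.0 kcal/mol for the barrier in electronic energy above the complex of the two partners at B3LYP-D3(BJ)/def2-SVP in the gas phase is exactly the calculated value and counts as a hit.

Do C11-C1 and C8-C10 change together or one after the other? The blind forecast that C11-C1 would change before C8-C10 along the path does not hold: along the path C11-C1 and C8-C10 change together. In the calculation, C11-C1 is half changed at 62% of the stretch of the path in which the bonds change, and C8-C10 is half changed at 64% of that stretch. At the transition state, C11-C1 and C8-C10 are about equally far along.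

As to the profile as a whole, the blind forecast that the path would run in one stage holds: the path runs in one stage.

The same two bonds, C11-C1 and C8-C10, come up once more on the far side of the saddle point. 98% of the way along the stretch of the path in which the bonds change, the electronic energy at B3LYP-D3(BJ)/def2-SVP in the gas phase lies 7.5 kcal/mol below the complex of the two partners; C11-C1 measures 1.64 Å (bond order 0.88), C8-C10 measures 1.68 Å (0.86).

The path goes on beyond the point at 98% of that stretch: the energy there is still 5.2 kcal/mol above the minimum at the product end of the path. The calculation gives a reaction energy that comes to -12.7 kcal/mol in electronic energy between the minima at the two ends of the path at B3LYP-D3(BJ)/def2-SVP in the gas phase. For steps of this kind the more reliable ωB97M-V/def2-TZVP puts the reaction energy about 6 kcal/mol lower than B3LYP-D3(BJ)/def2-SVP does, which would make it about -19 kcal/mol for this step.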